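As drawn, `C1CC([C:9]#[N+:2][S-:1])C1.FC(F)(F)[C:8]#[CH:3]>>FC(F)(F)[c:8]1[s:1][n:2][c:9](C2CCC2)[cH:3]1` sets a cyclobutyl ring on C9, the carbon triply bonded to N2, and N2 in turn carries S1, with the negative formal charge on S1 and the positive one on N2. In the other partner, C8 carries the trifluoromethyl group and C3, the other end of the triple bond, carries a single hydrogen. Two bonds must form, C9-C3 and S1-C8. The product is drawn with a five-membered ring in which sulfur and nitrogen are neighbours, and the trifluoromethyl group and the cyclobutyl ring both stay attached to that ring.

As drawn, from left to right, this step is a 1,3-dipolar cycloaddition of a nitrile sulfide to an alkyne.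

What should the structures alone suggest about the energies? The forecaster reasoned that the nitrile sulfide would be a fragile partner of high energy. It reasoned that the trifluoromethyl group on C8 would make the alkyne a willing partner. The forecaster inferred a figure for the barrier from these two points. The forecaster reasoned that the reaction energy would come from trading two pi bonds for two strong sigma bonds and from gaining an aromatic ring.

The first question is the height of the climb. Barriers are counted from the complex of the two partners; unless something else is named they are given in electronic energy, in the gas phase, at ωB97M-V/def2-TZVP//B3LYP-D3(BJ)/def2-SVP. Here the calculation gives a barrier in electronic energy above the complex of the two partners at ωB97M-V/def2-TZVP//B3LYP-D3(BJ)/def2-SVP in the gas phase that comes to 9.0 kcal/mol. The blind forecast of 10.0 kcal/mol for the barrier in electronic energy above the complex of the two partners at ωB97M-V/def2-TZVP//B3LYP-D3(BJ)/def2-SVP in the gas phase came out 1.0 kcal/mol too high, which counts as a hit.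

That figure is one number among several for a single saddle point, and the kind of energy is the first thing to vary. The zero-point correction brings a barrier in electronic energy with zero-point energy above the complex of the two partners at ωB97M-V/def2-TZVP//B3LYP-D3(BJ)/def2-SVP in the gas phase that comes to 9.0 kcal/mol. Thermal terms then give a barrier in enthalpy above the complex of the two partners at ωB97M-V/def2-TZVP//B3LYP-D3(BJ)/def2-SVP in the gas phase that comes to 8.1 kcal/mol. The free energy of activation is the difference in Gibbs free energy between the saddle point and the minimum from which the climb starts. For that quantity the calculation reports a barrier in free energy (harmonic, 1 atm) above the complex of the two partners at ωB97M-V/def2-TZVP//B3LYP-D3(BJ)/def2-SVP in the gas phase that comes to 11.0 kcal/mol. A separate treatment of the low modes brings a barrier in free energy (low modes after Grimme, 1 atm) above the complex of the two partners at ωB97M-V/def2-TZVP//B3LYP-D3(BJ)/def2-SVP in the gas phase that comes to 10.1 kcal/mol. The standard state comes next, with a barrier in free energy (harmonic, 1 M) above the complex of the two partners at ωB97M-V/def2-TZVP//B3LYP-D3(BJ)/def2-SVP in the gas phase that comes to 11.0 kcal/mol and, for the other treatment of the low modes, a barrier in free energy (low modes after Grimme, 1 M) above the complex of the two partners at ωB97M-V/def2-TZVP//B3LYP-D3(BJ)/def2-SVP in the gas phase that comes to 10.1 kcal/mol. The same passage can be followed on the optimisation level alone. Going from electronic energy to free energy (harmonic, 1 atm) at B3LYP-D3(BJ)/def2-SVP in the gas phase raises the barrier, counted from the complex of the two partners, by 2.0 kcal/mol.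

The same geometries serve for the next comparison. On the geometries optimised at B3LYP-D3(BJ)/def2-SVP, the saddle point's and those of the minima on both sides, the barrier in electronic energy above the complex of the two partners in the gas phase comes to 6.8 kcal/mol at B3LYP-D3(BJ)/def2-SVP, 9.7 kcal/mol at M06-2X/6-31G(d), 6.4 kcal/mol at PBE0-D3(BJ)/def2-TZVP, 10.3 kcal/mol at ωB97X-D/6-311+G(d,p) and 9.0 kcal/mol at ωB97M-V/def2-TZVP. Each level can also be set against the one that supplied the geometries. Going from B3LYP-D3(BJ)/def2-SVP to M06-2X/6-31G(d)//B3LYP-D3(BJ)/def2-SVP, in electronic energy in the gas phase, raises the barrier, counted from the complex of the two partners, by 2.9 kcal/mol. Going from B3LYP-D3(BJ)/def2-SVP to ωB97X-D/6-311+G(d,p)//B3LYP-D3(BJ)/def2-SVP, in electronic energy in the gas phase, raises the barrier, counted from the complex of the two partners, by 3.5 kcal/mol. Going from B3LYP-D3(BJ)/def2-SVP to PBE0-D3(BJ)/def2-TZVP//B3LYP-D3(BJ)/def2-SVP, in electronic energy in the gas phase, moves the barrier, counted from the complex of the two partners, by 0.4 kcal/mol, which counts as about the same.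

One more comparison closes the survey of the barrier. Going from the gas phase to a conductor-like polarizable continuum model of acetonitrile at B3LYP-D3(BJ)/def2-SVP, in electronic energy, raises the barrier, counted from the complex of the two partners, by 2.2 kcal/mol, and going from the gas phase to the SMD (solvation model based on density) continuum model of acetonitrile at B3LYP-D3(BJ)/def2-SVP, in electronic energy, raises the barrier, counted from the complex of the two partners, by 2.2 kcal/mol. Going from the gas phase to a conductor-like polarizable continuum model of toluene at B3LYP-D3(BJ)/def2-SVP, in electronic energy, raises the barrier, counted from the complex of the two partners, by 1.1 kcal/mol, and going from the gas phase to the SMD (solvation model based on density) continuum model of toluene at B3LYP-D3(BJ)/def2-SVP, in electronic energy, raises the barrier, counted from the complex of the two partners, by 1.2 kcal/mol.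

Beyond the saddle point lies the product. The path ends with a reaction energy of -88.0 kcal/mol in electronic energy between the minima at the two ends of the path at ωB97M-V/def2-TZVP//B3LYP-D3(BJ)/def2-SVP in the gas phase. The optimisation level gives a reaction energy of -81.3 kcal/mol in electronic energy between the minima at the two ends of the path at B3LYP-D3(BJ)/def2-SVP in the gas phase. The blind forecast of -78.0 kcal/mol for the reaction energy in electronic energy between the minima at the two ends of the path at ωB97M-V/def2-TZVP//B3LYP-D3(BJ)/def2-SVP in the gas phase came out 10.0 kcal/mol too high.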